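Which groups sit on the reacting atoms here? Read them off the drawing: `C[c:4]1[n:5][n:9](-c2c(F)c(F)c(F)c(F)c2F)[c:6](=O)[o:2]1>>C[C:4]#[N+:5][N-:9]c1c(F)c(F)c(F)c(F)c1F.O=[C:6]=[O:2]`. As drawn, from left to right, this step is a loss of carbon dioxide from a 1,3,4-oxadiazol-2(3H)-one to a nitrile imine. Start with the reactant, `C[c:4]1[n:5][n:9](-c2c(F)c(F)c(F)c(F)c2F)[c:6](=O)[o:2]1`. Its five-membered ring runs through C4, N5, N9, C6 and O2, and O2 closes it back onto C4. C4 carries a methyl group. N9 carries the pentafluorophenyl group. Where do the fluorines stand? On all five free positions of that phenyl ring, two of them next to the carbon bonded to N9. C6 carries the carbonyl oxygen, and N5 carries no substituent at all. O2 lies between C4 and C6.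

Which bonds must break? Two of them: C4-O2 and N9-C6. Those two cuts open the ring and split it into two molecules. What is the small one? It is carbon dioxide, `O=[C:6]=[O:2]`, built from C6, O2 and the carbonyl oxygen, and C6-O2 rises to a double bond. And the large one? It is `C[C:4]#[N+:5][N-:9]c1c(F)c(F)c(F)c(F)c1F`, an open chain of C4, N5 and N9 with the methyl group at one end and the pentafluorophenyl group at the other. C4-N5 is drawn there as a triple bond. Where are the formal charges? The plus stands on N5 and the minus on N9.

Every barrier is taken from the reactant at its lowest located minimum; the level is B3LYP-D3(BJ)/def2-SVP throughout, and the kind of energy is electronic; no structure was relaxed in a solvent model: each such model acts on the gas-phase geometries as they are. For this step the calculation gives a barrier of 50.9 kcal/mol in the gas phase and of 47.3 kcal/mol in a conductor-like polarizable continuum model of acetonitrile: a change of -3.6 kcal/mol. Taking the 111 counted steps of the class together, this change of medium moves the barrier by -4.0 kcal/mol in the median; -5.4 kcal/mol to -2.7 kcal/mol covers eight of ten steps; this step belongs to those counted and lies within that span. When a further step of the class is taken up, to get the barrier in the conductor-like model of acetonitrile, take 4.0 kcal/mol off the one in the gas phase; the margin that goes with the estimate is 1.4 kcal/mol, the span's greatest distance from the median; the margin tells how well the one medium's barrier can stand in for the other's, nothing on the continuum model's accuracy. For the step at hand, 50.9 kcal/mol less 4.0 kcal/mol gives 46.9 kcal/mol; in the conductor-like model of acetonitrile the calculation finds 47.3 kcal/mol, and that leaves 0.4 kcal/mol, inside the margin; had nothing been taken off, 3.6 kcal/mol would lie between the two.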